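`[CH2:6]=[NH+:5][CH2-:1].CC(=O)N(C)[CH:4]=[CH2:8]>>CC(=O)N(C)[C@H:4]1[CH2:1][NH:5][CH2:6][CH2:8]1`

`[CH2:6]=[NH+:5][CH2-:1].CCC[CH:4]=[CH2:8]>>CCC[C@H:4]1[CH2:1][NH:5][CH2:6][CH2:8]1`

Taken from left to right as drawn, the one reaction is a 1,3-dipolar cycloaddition of an azomethine ylide to an alkene and so is the other.

The left-hand side of the acetyl(methyl)amino member and that of the propyl member hold the same azomethine ylide, a chain of three atoms: C6 is doubly bonded to N5, which carries one hydrogen and a positive formal charge, and N5 is singly bonded to C1, which carries a negative formal charge. Its partner in each member is an alkene with a double bond between C8, a methylene end, and C4, which carries one hydrogen and the group that varies. The right-hand side of each member is one neutral molecule with a ring of five atoms: C1, N5, C6, C8 and C4. Two bonds form, C6-C8 and C1-C4. C6-N5 drops to a single bond, and so does C8-C4. The formal charges on N5 and C1 are gone. The one group that is changed stands on C4: in the acetyl(methyl)amino member it is a nitrogen bearing a methyl and an acetyl group, and in the propyl member it is an unbranched chain of three carbons. On the left-hand side, that group is on an alkene carbon. On the right-hand side, it is on a ring carbon bonded to C1 and C8. On both sides, it stands directly on an atom whose bonds change.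

The structures of reactants and products were optimised once, in the gas phase, and both media use them; what is compared throughout is the electronic reaction energy at B3LYP-D3(BJ)/def2-SVP; a reaction energy is, for both members, the difference between the separate, relaxed molecules of the two sides, left-hand side subtracted from right-hand side; reaction energies are ranked with their signs, the more negative being the lower, and not ranked at 1.0 kcal/mol or less apart.

The reaction energies in the gas phase are -62.1 kcal/mol (the acetyl(methyl)amino member) and -65.7 kcal/mol (the propyl member); the propyl member's reaction energy is the lower of the two, by 3.6 kcal/mol.

In a conductor-like polarizable continuum model of acetonitrile the acetyl(methyl)amino member shows a reaction energy of -59.6 kcal/mol, the propyl member one of -63.4 kcal/mol; the two differ by 3.8 kcal/mol, with the propyl member the lower.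

Run the propyl member's reaction forwards and the acetyl(methyl)amino member's backwards, on paper: the energy of that exchange is the propyl member's reaction energy less the acetyl(methyl)amino member's.

From the gas phase to the conductor-like model of acetonitrile, +2.5 kcal/mol is the shift of the acetyl(methyl)amino member's reaction energy and +2.3 kcal/mol that of the propyl member's; that takes the difference from -3.6 kcal/mol to -3.8 kcal/mol: a change of 0.2 kcal/mol.

For 381 pairs from 354 reactions of the class, by size, reaction energies shift by 4.3 kcal/mol in the median and differences change by 0.5 kcal/mol; eight in ten differences change by no more than 1.0 kcal/mol; 298 pairs can be ranked in the gas phase, and in the conductor-like model of acetonitrile the ranking is unchanged in 280, reversed in none and lost, as too close, in 18; this pair was itself counted.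

Given a further pair from this class, the difference in the gas phase is kept as the estimate in the conductor-like model of acetonitrile, with 1.0 kcal/mol either way covering eight cases out of ten; the ranking is kept in 280 of 298 ranked pairs; one reaction energy alone shifts by 4.3 kcal/mol in the median, at least double the 0.5 kcal/mol of a difference; whether the continuum model is right in itself, these counts do not say.

This pair's own difference changes by 0.2 kcal/mol between the two settings, within the rule's 1.0 kcal/mol; and the propyl member keeps the lower reaction energy from the gas phase to the conductor-like model of acetonitrile.

How often such an estimate holds was counted on some computed cases of the class; for further cases it may hold less often.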